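Naphthalene units, each of two fused aromatic rings, build this molecule: a central unit is joined through single bonds to an outer unit on either side, giving an unbranched chain of units. Every unit carries a methoxy group on the ring away from its links and a hydroxy group on the ring that holds them. The structure is `COc1cccc2ccc(-c3c4cccc(OC)c4[c:8]([OH:6])[c:4](-[c:3]4[c:1]([OH:7])c5c(OC)cccc5c[cH:5]4)[cH:9]3)c(O)c12`.

The geometries and energies are those of OrbMol v2, a neural network potential. The moving part is C4-C3, the single bond from the central unit to the outer unit drawn last; the other link between units is left aside here. The motion is a biaryl-type turn through the plane. Within the central unit C4 is bonded to C8 and C9, and within the outer unit C3 is bonded to C1 and C5. Next to the axis, C8 bears a hydroxy group, C9 bears a hydrogen, C1 bears a hydroxy group and C5 bears a hydrogen. Going through the plane brings C8 past C5 and C9 past C1. O6 is the oxygen on C8, H5 the hydrogen on C5, H9 the hydrogen on C9 and O7 the oxygen on C1.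

The drawing leaves several things open. How far apart do the ring planes stand at the minima? How tight do the contacts become in the plane? Does the bond C4-C3 stretch on the way up, and does the angle at C4 open? What does the passage cost in energy, and do the two ends lie level?

The potential imitates ωB97M-V/def2-TZVPD. Shape comes first. The angle between the two ring planes is about 55° at the outset, 0° at the top and about 60° at the finish. At the top the dihedral angle C8-C4-C3-C1 comes to 180°. Where C8 passes C5, O6···H5 closes to 1.91 Å at the top, and at the top, where C9 meets C1, H9···O7 is down to 1.91 Å. At the top C4-C3 reads 1.51 Å; it is 1.49 Å at the outset and 1.49 Å at the finish. The angle C8-C4-C3 runs from 121° at the outset to 124° at the top and to 121° at the finish.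

Energy follows. The scale is gas-phase electronic energy, from the starting minimum. From the starting minimum the molecule makes a climb of 10.9 kcal/mol to the saddle point. The path started from a single starting conformer. End minus start comes to 0.3 kcal/mol, and the two count as level. A second flat form, C8 beside C1, was left out.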